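What would somebody make of `C[CH:6]([CH2:4][OH:5])[C:7](=O)O` on being told that it falls apart into `[CH2:4]=[CH:6]C` and `O=[C:7](O)[OH:5]`? The forecaster thought of a cramped rearrangement in which the hydroxyl oxygen would have to move from one carbon to another. The drawn structures say which bonds are involved. O5 sits on C4, C4 is joined to C6, and C6 carries both a methyl group and the carboxyl carbon C7. In the labelled reaction `C[CH:6]([C:7](=O)O)[CH2:4][OH:5]>>C[CH:6]=[CH2:4].O=[C:7](O)[OH:5]` the bond C7-O5 forms, C6-C7 breaks and C4-O5 breaks. C6-C4 rises to a double bond in the alkene. The reacting atoms C4, O5, C7 and C6 close a ring of four atoms at the transition state.

How high did the climb look from the structures alone? The forecaster reasoned that an array of this size would offer no favourable orbital pathway and would have to pay for distortion. It reasoned that the cost should exceed that of pericyclic steps running through rings of six atoms. It also expected the cost to stay under that of a purely homolytic cleavage, because the carboxyl carbon was thought to be electrophilic enough for the incoming oxygen to start bonding while its old bond stretched. The methyl group on C6 was expected to change the barrier only slightly.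

And the geometry? The forecaster expected C6-C7 to be stretched yet still some way from rupture. It expected the new contact between O5 and C7 to be long, since the attack on C7 was thought to be only partly developed while O5 was leaving C4. The forecaster judged that the bonds would be roughly midway in their changes and that the reaction energy would lean strongly to neither side, so it expected a central saddle point.

What has to be known before any of this can be checked? The distances come to hand soonest. For the oxygen's new bond, the optimised saddle point shows C7-O5 measuring 1.55 Å at the transition state, against C7-O5 measuring 1.33 Å at the product end of the path. The blind forecast of 1.95 Å for C7-O5 at the transition state is 0.40 Å longer than the calculated value. The next distance to ask about is the carbon-carbon bond that opens the ring. The optimisation starts from C6-C7 measuring 1.52 Å at the reactant end of the path and arrives at C6-C7 measuring 1.85 Å at the transition state. On this second distance, the forecast of 2.10 Å for C6-C7 is 0.25 Å longer than the calculated value. The oxygen's old bond completes the set, with C4-O5 measuring 1.41 Å at the reactant end of the path and C4-O5 measuring 1.95 Å at the transition state.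

Distances alone leave open how much bonding remains, and that calls for a definition: bond orders are Wiberg bond orders in the IAO basis and charges are IAO charges, at B3LYP-D3(BJ)/def2-SVP. In these terms C7-O5 stands at 64% of its change in bond order at the transition state, and C6-C7 stands at 45% of its change in bond order. For the third bond, C4-O5 stands at 61% of its change in bond order. The bond between C6 and C4 appears as C6-C4 with a bond order of 1.29. Where along the way does that put the saddle point? In the calculation, the three forming and breaking bonds have made 57% of their change in bond order on average. The blind forecast that the transition state would be central holds: the saddle point is central.

What remains is the height, and a height needs a convention: energies are given in electronic energy at ωB97M-V/def2-TZVP//B3LYP-D3(BJ)/def2-SVP in the gas phase, unless something else is named, and a barrier is counted from the minimum at the reactant end of the path. How much does the answer depend on the functional? Two other descriptions can be asked at the same geometry. One gives a 69.3 kcal/mol barrier in electronic energy above the minimum at the reactant end of the path at B3LYP-D3(BJ)/def2-SVP in the gas phase. Another gives a 73.6 kcal/mol barrier in electronic energy above the minimum at the reactant end of the path at M06-2X/def2-TZVP//B3LYP-D3(BJ)/def2-SVP in the gas phase. The value to be judged is a 71.2 kcal/mol barrier in electronic energy above the minimum at the reactant end of the path at ωB97M-V/def2-TZVP//B3LYP-D3(BJ)/def2-SVP in the gas phase. As to the climb, the blind forecast of 63.0 kcal/mol for the barrier in electronic energy above the minimum at the reactant end of the path at ωB97M-V/def2-TZVP//B3LYP-D3(BJ)/def2-SVP in the gas phase lies 8.2 kcal/mol under the calculated value.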